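The question: in `N#Cc1ccc([C:4]2=[C:3](Cl)[C@H:8]3CC[C@@H:6]2[C:7]3=[O:1])cc1>>N#Cc1ccc([C:4]2=[CH:6]CC[CH:8]=[C:3]2Cl)cc1.[C-:7]#[O+:1]`, which bonds between which labelled atoms have to change, and how high is the barrier of the step? The step drawn here, read from left to right, is a cheletropic loss of carbon monoxide from a cyclic ketone to a diene. Two bonds have to break, C8-C7 and C6-C7, and these are the only links of the carbonyl carbon C7 to the rest of the molecule. No bond forms between atoms that were apart in the reactant; what is made is made on bonds already there. C8-C3 rises to a double bond, C4-C6 rises to a double bond, and C3-C4, the double bond of the bridged ring system, drops to a single bond. C7-O1, the double bond of the ketone, is drawn as the triple bond of carbon monoxide on the right. The reactant is a bridged bicyclic ketone with seven ring carbon atoms. C6 and C8 are its bridgeheads, and each bears one hydrogen. Three bridges join them: C7 alone, with O1 on it; the pair C4 and C3; and two methylene groups. Leaving C7 aside, the other six ring carbons form a six-membered ring, and C7 spans that ring from C6 to C8. C3 bears a chlorine atom and is bonded to C8. C4 bears a phenyl ring, with a cyano group para to that link, and is bonded to C6. What is new in the product is a bridgeless six-membered ring, a diene whose ends C6 and C8 each bear one hydrogen, and a separate molecule of carbon monoxide made of C7 and O1. Counted from the reactant at its lowest located minimum; in this class one molecule passes through the saddle point; all at B3LYP-D3(BJ)/def2-SVP in the gas phase, the geometries and harmonic frequencies too. Added here is the change in zero-point energy, the energy that a molecule's vibrations keep even at absolute zero. A correction of -2.8 kcal/mol leads from 36.2 kcal/mol in electronic energy to 33.4 kcal/mol with zero-point energy. Over 383 counted reactions of the class: a median of -2.5 kcal/mol, -2.8 kcal/mol to -2.3 kcal/mol for four in five. Taking 2.5 kcal/mol off the electronic barrier of each of these reactions gave the one with zero-point energy to within 0.3 kcal/mol in at least four cases in five: the margin to keep. Here: 36.2 kcal/mol less 2.5 kcal/mol leaves 33.7 kcal/mol, against 33.4 kcal/mol computed: 0.3 kcal/mol apart, inside the margin.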